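`C1CC(C[C:9](=[O:5])[CH2:8][SiH3:2])C1>>C1CC(C[C:9]([O:5][SiH3:2])=[CH2:8])C1`

`COC(=O)CC[C:9](=[O:5])[CH2:8][SiH3:2]>>COC(=O)CC[C:9]([O:5][SiH3:2])=[CH2:8]`

One class holds both reactions shown: taken from left to right as drawn, either one is a 1,3-shift of a silyl group from carbon to oxygen.

Both reactions have the same reacting core: C9 with O5 and C8 on it, and the silyl group, whose silicon is Si2. On the left-hand side of the cyclobutyl member and of the (methoxycarbonyl)methyl member stands a ketone: O5 is doubly bonded to C9, C9 is singly bonded to the methylene carbon C8, and C8 carries Si2. On the right-hand side of each stands a silyl enol ether: C8 is a terminal methylene carbon doubly bonded to C9, and C9 carries O5, which carries Si2. The right-hand side has the new bond Si2-O5, and Si2-C8 is lost; C8-C9 rises to a double bond and C9-O5 drops to a single bond. The one changed group stands on the unlabelled methylene carbon attached to C9, on the side away from C8. In the cyclobutyl member that carbon bears a ring of four carbon atoms; in the (methoxycarbonyl)methyl member it bears a second methylene carbon carrying a methyl ester group. Either group sits further off from the atoms whose bonds change, one carbon out from C9, and in that same place on both sides.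

Either member's reaction energy is a difference between the reactant and the product, each at its lowest located minimum: right-hand side less left-hand side; the reaction energies compared come from the single level B3LYP-D3(BJ)/def2-SVP, for the gas phase; neither kind of energy has structures of its own: structures and harmonic frequencies are those of B3LYP-D3(BJ)/def2-SVP; lower means more negative or less positive, and a lower member is named only where the two differ by more than 1.0 kcal/mol; in the free energies the temperature is 298.15 K and each molecule is an ideal gas at 1 atm.

Taken in electronic energy, the reaction energy is -5.0 kcal/mol in the cyclobutyl member's case and -3.9 kcal/mol in the (methoxycarbonyl)methyl member's: a difference of 1.1 kcal/mol, and the cyclobutyl member lies lower.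

The reaction energies in free energy are -4.0 kcal/mol (the cyclobutyl member) and -2.6 kcal/mol (the (methoxycarbonyl)methyl member), so that the cyclobutyl member lies 1.4 kcal/mol lower.

Subtracting the cyclobutyl member's reaction energy from the (methoxycarbonyl)methyl member's gives the energy of a formal exchange: the (methoxycarbonyl)methyl member's reaction forwards, the cyclobutyl member's backwards.

The step from electronic energy to free energy changes the reaction energy of the cyclobutyl member by +1.0 kcal/mol and that of the (methoxycarbonyl)methyl member by +1.3 kcal/mol; the difference between the two changes by 0.3 kcal/mol, from +1.1 kcal/mol to +1.4 kcal/mol.

Within the class (196 counted pairs from 185 reactions), by size, reaction energies shift by 0.5 kcal/mol in the median and differences change by 0.6 kcal/mol; eight in ten differences change by no more than 1.2 kcal/mol; of 145 pairs with a lower member in electronic energy, that member is still the lower in free energy in 136, the other one in none, and the call is too close in 9; the pairs counted for the class include this pair.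

For one more pair from the class, the difference in electronic energy serves as the estimate in free energy, to within 1.2 kcal/mol eight times out of ten; the ranking is kept in 136 of 145 ranked pairs; single reaction energies are shifted no more than differences in this class: 0.5 kcal/mol against 0.6 kcal/mol in the median; the 1.2 kcal/mol reflects how the differences scatter, not how accurate the harmonic treatment is.

In this pair the difference changes by 0.3 kcal/mol, within the rule's 1.2 kcal/mol; in electronic energy as in free energy, the lower reaction energy belongs to the cyclobutyl member.

How often such an estimate holds was counted on some computed cases of the class; for further cases it may hold less often.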